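At the reactant end of the path, before any bond has started to change, one molecule stands alone: `CC(C)c1ccc(-c2noc(=O)o2)cn1`. What does the whole step look like as drawn, atom by atom? The labelled reaction is `CC(C)c1cc[c:4](-[c:8]2[n:3][o:9][c:7](=O)[o:1]2)cn1>>CC(C)c1cc[c:4]([N:3]=[C:8]=[O:1])cn1.O=[C:7]=[O:9]`.

The step drawn here, read from left to right, is a loss of carbon dioxide from a dioxazolone to an isocyanate (the Lossen type).

What is the reactant made of? It has two rings joined by a single bond, C4-C8. One is a pyridine ring, with C4 among its carbons. The other is the dioxazolone, a five-membered ring; running round it from C8, the atoms are N3, O9, C7 and O1, and O1 closes the ring back onto C8. C8 is bonded to C4, N3 and O1. C7 is bonded to O9, O1 and a carbonyl oxygen outside the ring, an oxygen that carries no label.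

What stands on these atoms and next to them? C4 carries the dioxazolone through C8, and both of its neighbours in the pyridine ring are carbons bearing hydrogen. One of those two carbons is attached to the pyridine nitrogen. The isopropyl group sits on the ring carbon across from C4, and that carbon is the other neighbour of the pyridine nitrogen. N3 bears neither hydrogen nor any group; its two neighbours are C8 and O9.

Which bonds change? Three bonds break and one forms. C4-C8 breaks, and with it the link between the two rings is lost. N3-O9 breaks. C7-O1 breaks as well, and the five-membered ring is gone. C4-N3 forms, a new bond from the pyridine carbon to the nitrogen.

Where do the atoms end up? One part holds C7, O9 and the carbonyl oxygen, and it leaves as carbon dioxide, `O=[C:7]=[O:9]`. In it, O9-C7 rises to a double bond. The other part holds N3, C8 and O1, now a chain attached to C4 through nitrogen: the isocyanate `CC(C)c1cc[c:4]([N:3]=[C:8]=[O:1])cn1`. In it, C8-O1 rises to a double bond. The pyridine ring and its isopropyl group stand in this product as they stood in the reactant, with nitrogen on C4 in place of carbon.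

The four bonds to watch along the path are C4-N3, C4-C8, N3-O9 and C7-O1.

A bond's progress is the share made of its change in Wiberg bond order from end to end of the path; the energies, electronic, in the gas phase, at B3LYP-D3(BJ)/def2-SVP, count from the minimum at the reactant end of the path. The step has a barrier of 41.8 kcal/mol and a reaction energy of -45.9 kcal/mol. The saddle point in numbers: C4-N3 2.14 Å (bond order 0.17), C4-C8 1.52 Å (bond order 0.85), N3-O9 1.93 Å (bond order 0.35) and C7-O1 2.13 Å (bond order 0.20). At the saddle point the four forming and breaking bonds have come 45% of their way on the mean; its class, 259 steps computed alike, has a median of 45%, with eight of ten from 44% to 46%: this step lies at that median. Cut in two at their median reaction energy, -46.1 kcal/mol, these steps stand so: the more downhill half has its saddle points at a median of 45%, the other half at 45%: within a point of each other: in this class the two halves do not part; this step is of the less downhill half. Its class beside two others computed alike, in the order of their median reaction energies; each gives that median and the median of how far the bonds have come at the saddle points: this step's own class, 259 steps: -46.1 kcal/mol, 45%; 64 steps of the kind a 1,3-dipolar cycloaddition of a diazo compound to a thiocarbonyl group: -21.1 kcal/mol, 32%; 72 steps of the kind a [3,3]-sigmatropic shift of an allylic azide (Winstein rearrangement): +3.5 kcal/mol, 52%. Eight of ten or more of the steps of this step's class keep within one point of its median; allow for as much on a next step of the class.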